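Begin at the reactant end of the path, before any bond has started to change, and look at the step as drawn: `CC[C:3](=[O:4])/[CH:9]=[C:8](/C)[O:6][C:1](=O)c1cccc(Cl)c1>>CC/[C:3]([O:4][C:1](=O)c1cccc(Cl)c1)=[CH:9]/[C:8](C)=[O:6]`. As drawn, from left to right, this step is a 1,5-shift of an acyl group between the two oxygens of an enol ester of a 1,3-dicarbonyl compound.

Let's read the reactant atom by atom. What do you see at C3? A ketone carbon: it holds the ethyl group, it holds O4 by a double bond, and it is joined to C9. C9 carries one hydrogen and stands in a double bond to C8. C8 carries the methyl group and O6. O6 is the ester oxygen, the link between C8 and C1. And C1? It is the acyl carbon, with its own carbonyl oxygen and a benzene ring that has a chlorine at the meta position.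

Now trace the chain O4, C3, C9, C8, O6. You have five atoms with an oxygen at each end, and the acyl group hangs on O6. Where can C1 go? To O4, at the other end of that chain.

Which bonds change? O4-C1 forms and O6-C1 breaks: that is one bond made and one bond lost, both at C1. No carbon-carbon bond forms or breaks. Inside the chain the double bonds change places. C3-C9 rises to a double bond, and C8-O6 rises to a double bond. O4-C3 drops to a single bond, and C9-C8 drops to a single bond.

What does the product end look like? C3 still holds the ethyl group, but it now has a single bond to O4 and a double bond to C9. O4 has become the ester oxygen, joined to C1. C8 still holds the methyl group and is now a ketone carbon, with O6 doubly bonded to it. C1 keeps its carbonyl oxygen and its chlorinated ring.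

So what stands at the reacting atoms? The aryl ring on C1, the ethyl group on C3, a hydrogen on C9, the methyl group on C8. In the reactant the ketone carbon bears the ethyl group and the ester end bears the methyl group; in the product these roles are exchanged.

Where along the path between these two ends does the saddle point lie?

How far a bond has come means the share that it has made of its change in Wiberg bond order between the path's two ends; energies are electronic, at B3LYP-D3(BJ)/def2-SVP, in the gas phase, counted from the minimum at the reactant end of the path. 15.0 kcal/mol up to the saddle point, +0.6 kcal/mol from end to end of the path. The saddle point in numbers: O4-C1 1.71 Å (bond order 0.51) and O6-C1 1.70 Å (bond order 0.51). There the two forming and breaking bonds have come 50% of their way on the mean; in its class, 73 steps computed alike, the median is 50% and eight of ten lie between 49% and 51%: this step lies at that median. Of these steps the half with a reaction energy of +0.3 kcal/mol or under has its saddle points at a median of 50%, the other half at 51%: within a point of each other: in this class the two halves do not part; this step is of the half with the higher reaction energies. Three classes, computed alike and ordered by their median reaction energies, each with that median and, behind it, the median of how far the bonds have come at its saddle points: a 1,3-dipolar cycloaddition of a diazo compound to an alkyne, 233 steps: -44.0 kcal/mol, 27%; a 1,3-dipolar cycloaddition of a sulfine (a thiocarbonyl oxide) to an alkene, 299 steps: -30.6 kcal/mol, 37%; this step's class, 73 steps: +0.3 kcal/mol, 50%. In this step's class the bonds have come within one point of the class's median in eight of ten or more of the steps: so much to allow for on a next step of the class. At the more reliable ωB97M-V/def2-TZVP the median reaction energy for the 1,3-dipolar cycloaddition of a sulfine to an alkene would be about -27 kcal/mol in place of -30.6 kcal/mol.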